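`FC(F)(F)[C:8]1=[C:2](C(F)(F)F)[C@:5]2(c3ccccc3Cl)O[C@H:4]1[CH:1]=[CH:3]2`

Take C5-C3 and C4-C1, the two bonds that have to break in this step: `FC(F)(F)[C:8]1=[C:2](C(F)(F)F)[C@:5]2(c3ccccc3Cl)O[C@H:4]1[CH:1]=[CH:3]2>>FC(F)(F)[c:8]1[c:2](C(F)(F)F)[c:5](-c2ccccc2Cl)o[cH:4]1.[CH:3]#[CH:1]`. The step drawn here, read from left to right, is a retro-Diels-Alder loss of an alkyne from a 7-oxanorbornadiene to a furan.

And what has to be made? No pair of atoms is newly joined, so what you gain is bond order between atoms that are already neighbours. What do you see in the reactant? Two bridgehead carbons, C5 and C4, are linked by three bridges: the oxygen atom, the two-carbon unit C2 and C8, and the two-carbon unit C3 and C1. You can count a ring of six carbons through the two carbon bridges, and two five-membered rings through the oxygen. What sits at these atoms? C5 bears the ortho-chlorophenyl group, and C4 bears a hydrogen. C2 and C8 each bear a trifluoromethyl group and share one double bond. C3 and C1 each bear a hydrogen and share the other double bond. The bridge that departs therefore carries hydrogens alone, and the bridge that stays carries both trifluoromethyl groups.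

Now follow the electrons' bookkeeping as drawn. C5-C3 breaks and C4-C1 breaks, and the C3 and C1 unit comes away whole. C1-C3 rises to a triple bond, and you have acetylene. In the part that remains, C5-C2 rises to a double bond, C8-C4 rises to a double bond, and C2-C8 drops to a single bond. These three changes make the furan ring, and its substituents stay where they stood.

Barriers from the reactant at its lowest located minimum, in electronic energy, in the gas phase, on geometries optimised at B3LYP-D3(BJ)/def2-SVP. This step's barrier is 36.3 kcal/mol at B3LYP-D3(BJ)/def2-SVP and 41.7 kcal/mol at ωB97M-V/def2-TZVP: it moves by +5.4 kcal/mol. Among the 153 steps of its class computed alike the median move is +5.4 kcal/mol; between +3.9 kcal/mol and +7.1 kcal/mol lie eight of ten: this step lies inside that span. Add the class's median to a barrier at B3LYP-D3(BJ)/def2-SVP: in eight of ten or more of these steps the sum lay within 1.7 kcal/mol of the barrier at ωB97M-V/def2-TZVP; on a next step of the class allow for as much. For this step too the sum came within the allowance: 41.7 kcal/mol, 0.0 kcal/mol from its barrier at ωB97M-V/def2-TZVP.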